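`Fc1c(F)c(F)c([N:5]=[N+:8]=[N-:7])c(F)c1F.FC(F)(F)[C:4]#[CH:6]>>Fc1c(F)c(F)c(-[n:5]2[n:8][n:7][cH:6][c:4]2C(F)(F)F)c(F)c1F`

`CC(C)(C)[N:5]=[N+:8]=[N-:7].FC(F)(F)[C:4]#[CH:6]>>CC(C)(C)[n:5]1[n:8][n:7][cH:6][c:4]1C(F)(F)F`

One class holds both reactions shown: taken from left to right as drawn, either one is a 1,3-dipolar cycloaddition of an azide to an alkyne.

One group separates these two reactions: N5 carries a pentafluorophenyl ring in the pentafluorophenyl member and a tert-butyl group in the tert-butyl member. On the left-hand side of each stand two molecules, an organic azide and an alkyne, and the alkyne is the same in both. The azide is the chain of N5, N8 and N7, drawn with a plus charge on N8 and a minus charge on N7. The alkyne has a trifluoromethyl group on C4 and a hydrogen on C6, with the triple bond C4-C6 between those two carbons. On the right-hand side of each stands a single molecule.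

It contains a five-membered ring of three nitrogens and two carbons, drawn with no formal charges. Two bonds are new there, the same in both members: N5-C4 and N7-C6. They tie the two ends of the azide chain to the two alkyne carbons. No pair of atoms joined on the left-hand side comes apart on the right-hand side. The triple bond is gone, and C4-C6 stands as a bond of the ring. The changed group sits directly on N5, an atom whose bonds change, on both sides of each reaction. On the right-hand side, N5 is the ring nitrogen next to C4, the carbon with the trifluoromethyl group.

Only the medium changes; the reaction energies stay electronic and at B3LYP-D3(BJ)/def2-SVP; two reaction energies within 1.0 kcal/mol of each other are too close to call; otherwise the more negative one is named as the lower; in the solvent model no structure is relaxed again: reactants and products stand as optimised in the gas phase; right-hand side less left-hand side, taken between the separate, relaxed molecules of the two sides: that is either member's reaction energy. Taken in the gas phase, the reaction energy is -73.0 kcal/mol in the pentafluorophenyl member's case and -76.4 kcal/mol in the tert-butyl member's, so that the tert-butyl member lies 3.4 kcal/mol lower. The pentafluorophenyl member's reaction energy in a conductor-like polarizable continuum model of toluene amounts to -73.1 kcal/mol, the tert-butyl member's to -76.4 kcal/mol, so that the tert-butyl member lies 3.3 kcal/mol lower. The difference, the tert-butyl member's reaction energy less the pentafluorophenyl member's, is what a formal exchange would cost or give: the tert-butyl member's reaction forwards together with the pentafluorophenyl member's backwards. The pentafluorophenyl member's reaction energy shifts by -0.1 kcal/mol between the gas phase and the conductor-like model of toluene; the tert-butyl member's shifts by 0.0 kcal/mol; the difference reads -3.4 kcal/mol in the gas phase and -3.3 kcal/mol in the conductor-like model of toluene and so changes by 0.1 kcal/mol. For 420 pairs from 327 reactions of the class, the median sizes are 0.6 kcal/mol for the shift of a reaction energy and 0.2 kcal/mol for the change of a difference; in eight pairs out of ten the change stays at 0.6 kcal/mol or less; for the 264 pairs that can be ranked in the gas phase, the ranking in the conductor-like model of toluene is the same in 237, reversed in none and too close to call in 27; this pair was itself counted. On a further pair from this class, no correction is applied: the difference in the gas phase is taken over in the conductor-like model of toluene, and eight times out of ten that misses by 0.6 kcal/mol or less; in 237 of the 264 ranked pairs the lower member stays the same; for a single reaction energy the median shift is 0.6 kcal/mol, two times the difference's 0.2 kcal/mol or more; the 0.6 kcal/mol reflects how the differences scatter, not how accurate the continuum model is. This pair's own difference changes by 0.1 kcal/mol between the two settings, within the rule's 0.6 kcal/mol; in the gas phase as in the conductor-like model of toluene, the lower reaction energy belongs to the tert-butyl member.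

How often such an estimate holds was counted on some computed cases of the class; for further cases it may hold less often.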